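`N#C[C:9]([CH:8]=[CH2:3])=[CH2:6].C[C:2](C1CC1)=[S:4]`

A: In this ring closure I replace the cyclopropyl group on C2 by a phenyl group; what does that one change do?

B: How much can one group alter a step when it stands on an atom that is itself gaining a bond? Start with the drawing of the cyclopropyl member: `N#C[C:9]([CH:8]=[CH2:3])=[CH2:6].C[C:2](C1CC1)=[S:4]>>C[C@@:2]1(C2CC2)[CH2:6][C:9](C#N)=[CH:8][CH2:3][S:4]1`. The phenyl member uses the same diene, `[CH2:3]=[CH:8][C:9](=[CH2:6])C#N`, with the cyano group on C9, and its other partner is `C[C:2](c1ccccc1)=[S:4]`. Both of these partners carry a methyl group on C2, and the second group on that carbon is the one difference. Read the bonds off the drawing. Two bonds form, C6-C2 and C3-S4, and the product holds a six-membered ring with sulfur in it. C2-S4 drops to a single bond, as do C6-C9 and C8-C3, while C9-C8 rises to a double bond. The changed group sits directly on C2, one end of the new C6-C2 bond, and C2 is bonded to S4, which gains the new C3-S4 bond.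

Is the barrier touched at all? Does the change show up at the bond on C2 alone, or also at the bond on S4? And where does the step end?

Here the level is ωB97M-V/def2-TZVP//B3LYP-D3(BJ)/def2-SVP in the gas phase, energies are told in electronic energy and a barrier is measured from the separated molecules, save where something else is named. In the calculation, going from the cyclopropyl member to the phenyl member lowers the barrier in electronic energy above the separated molecules at ωB97M-V/def2-TZVP//B3LYP-D3(BJ)/def2-SVP in the gas phase by 1.7 kcal/mol, from 14.6 kcal/mol to 12.9 kcal/mol.

Now look at each transition state. In both members the reacting atoms form a ring of six atoms, in an endo shape, and the transition state is early in both members. Bond orders are Wiberg bond orders in the IAO basis, at B3LYP-D3(BJ)/def2-SVP.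

Begin at C6-C2, the bond that ends on the changed carbon. The optimised structures have it that C6-C2 at the transition state of the phenyl member, 2.30 Å, is longer than that bond at the transition state of the cyclopropyl member, 2.25 Å. How far has this bond come? Here the share of its change in bond order that C6-C2 has made at the transition state of the cyclopropyl member, 36%, and that at the transition state of the phenyl member, 33%, are about the same.

Then go across to C3-S4, the other new bond. For this bond, C3-S4 at the transition state of the cyclopropyl member, 2.55 Å, is longer than that bond at the transition state of the phenyl member, 2.44 Å. Its share of the change comes next: the share of its change in bond order that C3-S4 has made at the transition state of the phenyl member, 39%, is larger than that at the transition state of the cyclopropyl member, 32%.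

Where does each member end up? Over the whole step, the reaction energy in electronic energy between the separate, relaxed molecules of the two sides at ωB97M-V/def2-TZVP//B3LYP-D3(BJ)/def2-SVP in the gas phase for the phenyl member, -40.5 kcal/mol, is lower than that for the cyclopropyl member, -37.3 kcal/mol. Beside the first pair of barriers stands a second pair: the barrier in electronic energy above the separated molecules at B3LYP-D3(BJ)/def2-SVP in the gas phase for the cyclopropyl member, 7.5 kcal/mol, is higher than that for the phenyl member, 6.2 kcal/mol.

Does the C3-S4 distance go along with the barrier in this pair?

In this pair the lower barrier in electronic energy above the separated molecules at ωB97M-V/def2-TZVP//B3LYP-D3(BJ)/def2-SVP in the gas phase goes with the shorter C3-S4 distance at the transition state.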